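In `C[C:6](C)=[C:1](N)[CH:4]=O>>C[CH:6](C)[C:1](N)=[C:4]=O` an amino group sits on C1, two methyl groups sit on C6, and C4, bonded to C1, is an aldehyde carbon holding its oxygen and H4. The bonds that change in this step: a carbon-hydrogen bond forms, a carbon-hydrogen bond breaks, a carbon-carbon single bond becomes a double bond and a carbon-carbon double bond becomes a single bond; the members of its class, steps that start from one molecule, drawn from a public data set and recomputed here, share this pattern. Membership goes by the changing bonds and by which of them share an atom, not by what else the molecule bears; the largest member has 8 non-hydrogen atoms. The reactant is a small open-chain enal with seven non-hydrogen atoms and no formal charges. C1 and C6 share the carbon-carbon double bond, and C1 is joined to C4 by a single bond. H4 is the aldehyde hydrogen, and C6 lies two bonds from C4, through C1. In this step H4 passes from C4 to C6: C6-H4 forms and C4-H4 breaks. C1-C6 drops to a single bond, and C1-C4 rises to a double bond. At the saddle point the reacting atoms C1, C4, H4 and C6 form a ring of four atoms. The product is a ketene carrying an amino group and an isopropyl group on C1. C6 now bears the former H4 and its two methyl groups, and C4 stands double-bonded to both C1 and its oxygen. On geometries from B3LYP-D3(BJ)/def2-SVP throughout: electronic energies in the gas phase, with barriers from the minimum at the reactant end of the path. Between M06-2X/def2-TZVP and ωB97M-V/def2-TZVP this step's barrier moves by -1.8 kcal/mol: from 71.6 kcal/mol to 69.8 kcal/mol. Eight of ten of the 194 steps of its class computed alike show a move between -1.9 kcal/mol and -0.7 kcal/mol, with a median of -1.3 kcal/mol: this step lies inside that span. What to allow for on a next step of this class computed alike: 0.6 kcal/mol around the barrier at M06-2X/def2-TZVP with the class's median added, as in eight of ten or more of these steps. With nothing added this step's barrier at M06-2X/def2-TZVP lies 1.8 kcal/mol from the one at ωB97M-V/def2-TZVP; the class's median brings it to 70.3 kcal/mol, which is 0.5 kcal/mol off: within the allowance. The 194 steps counted include this step.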